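`O[c+]1[n-][cH:8][n:4][nH]1`

Student: If a paper quotes one barrier for this hydrogen shift, how far does that number move when the level of theory is changed?

Tutor: Begin with the bonds. C8-H8 breaks and N4-H8 forms, and those are the only two bonds that change. Written out, the step is `O[c+]1[n-][cH:8][n:4][nH]1>>OC1=[N+]=[C-:8][NH:4]N1`. In the reactant `O[c+]1[n-][cH:8][n:4][nH]1`, H8 sits on the ring carbon C8, and the ring nitrogen N4 is the direct neighbour of C8. In the product `OC1=[N+]=[C-:8][NH:4]N1`, the former H8 is attached to N4, and C8 is drawn with a formal negative charge and with no hydrogen at all. The hydroxyl group and the other ring atoms keep their partners throughout.

H8 moves between two atoms that are themselves bonded, so at the saddle point the reacting atoms C8, H8 and N4 form a ring of three atoms.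

Now to the way the calculations were set up. The saddle point and the minima on both sides of it were optimised at B3LYP-D3(BJ)/def2-SVP in the gas phase. The other two levels were then applied as single points on those same geometries. That leaves three questions open. How high is the climb at the level that found the geometries? What do the other two levels make of it? And by how much, and in which direction, does each of them move the number?

One convention has to stand before any energy: unless something else is named, an energy here is an electronic energy at B3LYP-D3(BJ)/def2-SVP in the gas phase, and a barrier is counted from the minimum at the reactant end of the path.

For the barriers, the calculation gives the following answer: on the geometries optimised at B3LYP-D3(BJ)/def2-SVP, the saddle point's and those of the minima on both sides, the barrier in electronic energy above the minimum at the reactant end of the path in the gas phase comes to 80.5 kcal/mol at M06-2X/def2-TZVP, 79.1 kcal/mol at ωB97M-V/def2-TZVP and 81.7 kcal/mol at B3LYP-D3(BJ)/def2-SVP.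

The reaction energy is the other quantity to follow through the same levels. At the geometry's own level the calculation gives a reaction energy of 51.3 kcal/mol in electronic energy between the minima at the two ends of the path at B3LYP-D3(BJ)/def2-SVP in the gas phase. The first single-point level yields a reaction energy of 50.9 kcal/mol in electronic energy between the minima at the two ends of the path at M06-2X/def2-TZVP//B3LYP-D3(BJ)/def2-SVP in the gas phase. The second yields a reaction energy of 49.5 kcal/mol in electronic energy between the minima at the two ends of the path at ωB97M-V/def2-TZVP//B3LYP-D3(BJ)/def2-SVP in the gas phase.

Only the shifts of the barrier against the geometry's own level remain, taken in the same order of levels. For the first of the two, going from B3LYP-D3(BJ)/def2-SVP to M06-2X/def2-TZVP//B3LYP-D3(BJ)/def2-SVP, in electronic energy in the gas phase, lowers the barrier, counted from the minimum at the reactant end of the path, by 1.1 kcal/mol. For the second, going from B3LYP-D3(BJ)/def2-SVP to ωB97M-V/def2-TZVP//B3LYP-D3(BJ)/def2-SVP, in electronic energy in the gas phase, lowers the barrier, counted from the minimum at the reactant end of the path, by 2.6 kcal/mol.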